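On and next to the reacting atoms of `C[NH:4][N:2](N)[CH2:5][C:8]#N>>N[N:2]=[CH2:5].C[NH:4][C:8]#N` stand a methyl group, a terminal amino group and a cyano group. A class means here the same pattern of bonds that form, break or change their order, between the same elements; its members are steps of two public data sets, computed anew. The reactant, `C[NH:4][N:2](N)[CH2:5][C:8]#N`, is built on a chain of three nitrogen atoms, and the central one, N2, bears no hydrogen. N2 carries the terminal amino group, whose nitrogen has no label and lies outside the bonds that change, and it is bonded to two labelled neighbours, N4 and C5. N4 carries the methyl group and one hydrogen. C5 is a methylene carbon that links N2 to C8. C8 is the carbon of the cyano group, with a triple bond to an unlabelled nitrogen, and its single bond runs to C5. The four labelled atoms are thus joined in an open sequence, N4, N2, C5, C8, and the two ends of that sequence are not bonded to each other in the reactant. One bond forms and two break. N4-C8 forms, joining those two ends. C5-C8 breaks, and N2-N4 breaks in the same step. C5-N2 rises to a double bond. At the saddle point the reacting atoms form a ring of four atoms: N2, N4, C8 and C5. One molecule gives two. In methylcyanamide, `C[NH:4][C:8]#N`, the cyano group is new on N4, beside the methyl group and one hydrogen. In formaldehyde hydrazone, `N[N:2]=[CH2:5]`, the new double bond joins the methylene carbon C5 to N2, which bears the amino group. Geometries from B3LYP-D3(BJ)/def2-SVP; on them electronic energies in the gas phase, barriers from the minimum at the reactant end of the path. This step's barrier reads 68.2 kcal/mol at M06-2X/def2-TZVP and 66.4 kcal/mol at ωB97M-V/def2-TZVP, a move by -1.8 kcal/mol. Over 48 steps of the class, computed alike, that change has a median of -1.0 kcal/mol; its middle eight tenths run from -1.9 kcal/mol to 0.0 kcal/mol: this step lies inside that span. In eight of ten or more of these steps the class's median, added to the barrier at M06-2X/def2-TZVP, gave the barrier at ωB97M-V/def2-TZVP to within 1.0 kcal/mol: on a next step of the class computed alike allow for that much. On this step itself 68.2 kcal/mol with the median added gives 67.2 kcal/mol, 0.8 kcal/mol from the 66.4 kcal/mol at ωB97M-V/def2-TZVP: within that allowance; taken as it is, the barrier at M06-2X/def2-TZVP misses that at ωB97M-V/def2-TZVP by 1.8 kcal/mol; this step is one of the 48 steps counted.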